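The two reactions as drawn: `CC(C)(C)[C:6]#[N+:1][CH2-:8].Cl[C:9]#[CH:4]>>CC(C)(C)[C:6]1=[N:1][CH2:8][CH:4]=[C:9]1Cl` and `CC(C)(C)[C:6]#[N+:1][CH2-:8].CS[C:9]#[CH:4]>>CS[C:9]1=[CH:4][CH2:8][N:1]=[C:6]1C(C)(C)C`.

Taken from left to right as drawn, each of the two reactions is a 1,3-dipolar cycloaddition of a nitrile ylide to an alkyne.

Single change between the two: the chloro member carries a chlorine atom on C9, the methylthio member a methylthio group, bonded to C9 through sulfur. On the left-hand side of each stand two separate molecules. One is the nitrile ylide, with N1 between C6 and the methylene end C8, a formal plus on N1 and a formal minus on C8. The other is the alkyne, C9 triple-bonded to C4, with its hydrogen on C4. On the right-hand side stands one neutral molecule with a five-membered ring. Going round that ring, the atoms are C6, N1, C8, C4 and C9. Two bonds are new in both reactions: C6-C9 forms and C8-C4 forms. No connection between two atoms is gone outright. C9-C4, triple on the left, is a double bond in the ring, and the carbon-nitrogen triple bond at C6 is a double bond on the right too. The varied group sits directly on an atom whose bonds change, on both sides: on the alkyne carbon C9 at the left, and at the right on the ring carbon C9, which holds the new bond to C6 and the double bond to C4.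

The structures of reactants and products were optimised once, in the gas phase, and both media use them; for both members the reaction energy is taken between the separate, relaxed molecules of the two sides, right-hand side less left-hand side; the level B3LYP-D3(BJ)/def2-SVP and electronic energy are common to the four reaction energies; which member has the lower, that is the more negative, reaction energy is said only for differences above 1.0 kcal/mol.

In the gas phase the chloro member shows a reaction energy of -100.4 kcal/mol, the methylthio member one of -95.3 kcal/mol; the chloro member's reaction energy is the lower of the two, by 5.1 kcal/mol.

The chloro member's reaction energy in a conductor-like polarizable continuum model of acetonitrile amounts to -99.6 kcal/mol, the methylthio member's to -94.0 kcal/mol, so that the chloro member lies 5.6 kcal/mol lower.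

The difference, the methylthio member's reaction energy less the chloro member's, is itself a reaction energy: that of a formal exchange, the methylthio member's reaction run forwards and the chloro member's run backwards.

On going from the gas phase to the conductor-like model of acetonitrile the reaction energy of the chloro member shifts by +0.8 kcal/mol, the one of the methylthio member by +1.3 kcal/mol: the difference goes from +5.1 kcal/mol to +5.6 kcal/mol, a change of 0.5 kcal/mol.

Within the class (330 counted pairs from 305 reactions), this change of medium shifts a reaction energy by 1.0 kcal/mol and the difference within a pair by 0.3 kcal/mol, median sizes; in eight pairs out of ten the difference changes by at most 0.6 kcal/mol; 193 pairs can be ranked in the gas phase, and in the conductor-like model of acetonitrile the ranking is unchanged in 177, reversed in none and lost, as too close, in 16; the pairs counted for the class include this pair.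

In the case of one more pair from this class, the difference in the gas phase is kept as the estimate in the conductor-like model of acetonitrile, with 0.6 kcal/mol either way covering eight cases out of ten; the lower member stays the lower in 177 of 193 pairs that can be ranked; single reaction energies are shifted at least twice as much, 1.0 kcal/mol against 0.3 kcal/mol in the median; whether the continuum model is right in itself, these counts do not say.

In this pair the difference changes by 0.5 kcal/mol, within the rule's 0.6 kcal/mol; the ranking is the same both times: the chloro member lies lower in the gas phase and in the conductor-like model of acetonitrile.

How often such an estimate holds was counted on some computed cases of the class; for further cases it may hold less often.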